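The bonds at stake in `CCC(=O)[C@@H:8]1[CH:7]=[N:4][CH2:2]1>>CCC(=O)/[CH:8]=[CH:7]\[N:4]=[CH2:2]` are four: C8-C2, C8-C7, N4-C2 and C7-N4. C8-C2 breaks, and no bond forms between atoms that were apart. C8-C7 rises to a double bond, N4-C2 rises to a double bond, and C7-N4 drops to a single bond. The reactant `CCC(=O)[C@@H:8]1[CH:7]=[N:4][CH2:2]1` holds a four-membered ring of three carbon atoms and one nitrogen atom. All four bonds belong to that ring. C2 is a methylene carbon, C7 bears one hydrogen, and C8 bears one hydrogen and the side chain with the ketone carbonyl and its ethyl group. No hydrogen changes its place, and the side chain keeps its bonds. In the product `[CH2:2]=[N:4]/[CH:7]=[CH:8]\C(=O)CC` no ring remains: a methylene end is doubly bonded to N4, N4 is singly bonded to C7, and C7 is doubly bonded to C8, which carries the ketone. As drawn, from left to right, this step is a four-electron ring opening of a 1-azetine. The saddle point between the two minima has the ketone carbonyl s-trans to the developing C8-C7 double bond. How high does this saddle point stand above the reactant? How far does that height move when the energy method changes and the structures stay as they are? Where does the step end relative to its start?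

Throughout, barriers are counted from the reactant at its lowest located minimum; unless something else is named they are given in electronic energy, in the gas phase, at ωB97M-V/def2-TZVP//B3LYP-D3(BJ)/def2-SVP. For the height itself, the calculation finds a barrier of 33.3 kcal/mol in electronic energy above the reactant at its lowest located minimum at ωB97M-V/def2-TZVP//B3LYP-D3(BJ)/def2-SVP in the gas phase. The same structures can be taken to other levels. Keeping the structures of the saddle point and of the minima on both sides as B3LYP-D3(BJ)/def2-SVP gave them, the barrier in electronic energy above the reactant at its lowest located minimum in the gas phase is 29.3 kcal/mol at B3LYP-D3(BJ)/def2-SVP, 30.0 kcal/mol at B3LYP/6-31G(d), 32.7 kcal/mol at PBE0-D3(BJ)/def2-SVP, 34.4 kcal/mol at ωB97X-D/6-311+G(d,p) and 33.3 kcal/mol at ωB97M-V/def2-TZVP. Each change is then read against the level that produced the geometries. One at a time, going from B3LYP-D3(BJ)/def2-SVP to B3LYP/6-31G(d)//B3LYP-D3(BJ)/def2-SVP, in electronic energy in the gas phase, moves the barrier, counted from the reactant at its lowest located minimum, by 0.7 kcal/mol, which counts as about the same. Next, going from B3LYP-D3(BJ)/def2-SVP to PBE0-D3(BJ)/def2-SVP//B3LYP-D3(BJ)/def2-SVP, in electronic energy in the gas phase, raises the barrier, counted from the reactant at its lowest located minimum, by 3.4 kcal/mol. Third, going from B3LYP-D3(BJ)/def2-SVP to ωB97X-D/6-311+G(d,p)//B3LYP-D3(BJ)/def2-SVP, in electronic energy in the gas phase, raises the barrier, counted from the reactant at its lowest located minimum, by 5.1 kcal/mol.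

What remains is the energy of the product relative to the reactant. The computed step has a -9.6 kcal/mol reaction energy in electronic energy between the minima at the two ends of the path at B3LYP-D3(BJ)/def2-SVP in the gas phase. The computed step shows a -3.7 kcal/mol reaction energy in electronic energy between the minima at the two ends of the path at ωB97M-V/def2-TZVP//B3LYP-D3(BJ)/def2-SVP in the gas phase.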